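Here is the problem as set. The step is `[H]/N=[C:5](\[O:1]O)[NH:4]/[CH:2]=N/[H]>>[H]/N=[CH:2]/[O:1]O.N=[C:5]=[NH:4]`: one molecule falls into two through a ring of four reacting atoms. How high is the barrier, and how long are C2-O1, N4-C2 and C5-O1 at the transition state? Barriers are counted from the reactant as the data set optimised it on its own; unless something else is named they are given in electronic energy, in the gas phase, at B3LYP-D3/TZVP. The energies are the RGD1 data set's own, at B3LYP-D3/TZVP; the set assigned the saddle point to this reaction with a trained classifier and reports no path followed from it at a DFT level; bond orders and charges are ours, at B3LYP-D3(BJ)/def2-SVP on the data set's geometries.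

Begin with the drawn structures. In the reactant `[H]/N=[C:5](/[NH:4]/[CH:2]=N/[H])[O:1]O`, C5 carries the hydroperoxy group through O1, an imine nitrogen, and N4. N4 bears a hydrogen and is bonded to C2, the carbon of a formimidoyl group. The products are `[H]/N=[CH:2]/[O:1]O`, where C2 holds O1, and `N=[C:5]=[NH:4]`, where C5 sits between two nitrogens. Setting the two sides next to each other gives the list of changes. C2-O1 forms. N4-C2 breaks. C5-O1 breaks. N4-C5 rises to a double bond. The four atoms C5, O1, C2 and N4 make up the ring at the saddle point, with the hydroperoxy oxygen bridging the two carbons.

What would one guess for the height? The forecaster reasoned that C2 should be receptive to the incoming oxygen, since it is doubly bonded to an imine nitrogen. It thought that the hydroperoxy group could leave C5 with moderate ease, and that both nitrogens on C5 would steady the positive character arising there. It reasoned that N4 would keep its electron pair for the new double bond to C5. The forecaster held that this push and pull should ease a four-centre saddle point, but that the distortion of the small ring and the breaking of a strong carbon-nitrogen bond would still cost energy. The calculation gives a barrier of 72.3 kcal/mol in electronic energy at B3LYP-D3/TZVP in the gas phase (above the reactant as the data set optimised it on its own). On the height: the blind forecast of 34.0 kcal/mol for the barrier in electronic energy at B3LYP-D3/TZVP in the gas phase (above the reactant as the data set optimised it on its own) came out 38.3 kcal/mol too low.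

For the two sides, the calculation gives a reaction energy of 18.9 kcal/mol in electronic energy at B3LYP-D3/TZVP in the gas phase (between the molecules of the two sides, each as the data set optimised it on its own). The back reaction, in which the two products join, has a reverse barrier of 53.4 kcal/mol in electronic energy at B3LYP-D3/TZVP in the gas phase (above the separate products, each as the data set optimised it on its own).

Where does the oxygen sit in the ring? The forecaster expected bond breaking to be somewhat further along than bond making. It pictured the oxygen between the two carbons, and it expected the oxygen to be slightly closer to C5. The saddle point of the calculation shows 1.71 Å for C2-O1 and 1.67 Å for N4-C2 and 2.07 Å for C5-O1 at the transition state. On the new bond: the forecast of 1.95 Å for C2-O1 came out 0.24 Å too long. On the bond from the oxygen to its old carbon: the forecast of 1.85 Å for C5-O1 came out 0.22 Å too short.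

How far has each bond come? For what follows, bond orders are Wiberg bond orders in the IAO basis and charges are IAO charges, at B3LYP-D3(BJ)/def2-SVP on the data set's geometries. On the bond that forms: C2-O1 has made 50% of its change in bond order at the transition state. On the two that break: N4-C2 has made 45% of its change in bond order, and C5-O1 has made 78% of its change in bond order. The calculation also gives a bond order of 1.55 for N4-C5. The charges across the ring are a charge of 0.41 e on C5 and a charge of -0.32 e on O1.

In short: a barrier of 72.3 kcal/mol in electronic energy at B3LYP-D3/TZVP in the gas phase (above the reactant as the data set optimised it on its own); C2-O1 at 1.71 Å and N4-C2 at 1.67 Å and C5-O1 at 2.07 Å at the transition state.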